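Look at the step on the board, everyone: `CCC[C@H](CC(=O)O)C[OH:5].Cn1cc[n+:2]([C:8](C)=O)c1.CC(=O)[O-:9]>>CCC[C@H](CC(=O)O)C[O:5][C:8](C)=O.CC(=O)[OH:9].Cn1cc[n:2]c1`. What has to be made? O5-C8 forms, and H5-O9 forms. What has to go? C8-N2 breaks, and O5-H5 breaks. In kind, the step is an acyl transfer from an acyl imidazolium ion to an alcohol, with a carboxylate taking the proton.

Now read what surrounds those bonds. What is O5? It is the oxygen of the alcohol group of the substrate, and it carries H5. That oxygen sits on a methylene group joined to the stereocentre, which also bears a propyl chain and a methylene carrying the carboxylic acid group. What is C8? It is the carbonyl carbon of the acetyl group: it carries a methyl group and a doubly bonded oxygen, and its third neighbour is N2. As drawn, the formal positive charge stands on N2. The ring of the acetyl methylimidazolium is five-membered, with a methyl group on its other nitrogen. O9 belongs to the acetate and bears the formal negative charge.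

So what do you ask of the saddle point? How close is O5 to C8? Is H5 nearer to O5 or to O9? What has become of C8-N2?

The optimised structure shows an O5-C8 distance of 1.87 Å and H5-O9 at 1.27 Å and C8-N2 at 1.52 Å and O5-H5 at 1.15 Å at the transition state. Compare the bonds that break, with C8-N2 of length 1.45 Å at the path's start and an O5-H5 distance of 1.00 Å at the reactant end. For the new bonds, take an O5-C8 distance of 1.36 Å at the path's end and an H5-O9 distance of 0.98 Å at the end of the path.

Lengths are one measure, and bond orders are a second. Note that GFN2-xTB gave the Wiberg bond orders. Among the forming bonds you find O5-C8 with a bond order of 0.39 in the transition state and H5-O9 with a bond order of 0.35. Among the breaking bonds you find C8-N2 with a bond order of 0.81 and O5-H5 with a bond order of 0.49.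

Now you can turn to energy. To fix the terms: gas-phase electronic energy is meant, counted from the minimum at the start of the path; at the reactant end the molecules form one complex. The origin of the coordinates and energies is a neural network potential, OrbMol v2. The potential imitates ωB97M-V/def2-TZVPD. Every electronic energy carries a correction from a small network trained on similar steps at the potential's target DFT level. How high is the climb? The computation yields an activation barrier of 7.5 kcal/mol. And where does the step finish? Computed for the step as drawn, there is an energy of reaction of -21.7 kcal/mol between the path's two minima, with the products together as one complex. One arrangement and conformer of the partners was followed, and a lower one may exist. Electronic energies hold no zero-point energy, while a hydrogen moves in this step. The path ends with the imidazole off the carbon, and a shallow adduct in between cannot be ruled out at the reference level.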